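In `C[C:5](=[O:4])[CH:7](C)[N:1]=O` the carbon C7 carries a methyl group, a hydrogen and the nitroso nitrogen N1, and it is bonded to the carbonyl carbon C5, which bears a methyl group of its own and the oxygen O4. The product `C/[C:5]([O:4][N:1]=O)=[CH:7]/C` keeps both methyl groups where they were, but the nitroso unit now hangs on O4. Reading one drawing against the other gives the changes. N1-O4 forms and C7-N1 breaks. C7-C5 rises to a double bond, and C5-O4 drops to a single bond. The nitrogen thus passes from carbon to oxygen across the two carbons that join them, and at the saddle point the reacting atoms N1, C7, C5 and O4 form a ring of four atoms.

The saddle point and the minima on both sides of it were optimised at B3LYP-D3(BJ)/def2-SVP; each other level enters as a single point on those geometries. What remains open is a matter of numbers. How high is the barrier of this migration? By how much does the answer differ when the same stationary points are evaluated at another level? For all energies that follow, the level is B3LYP-D3(BJ)/def2-SVP in the gas phase and the energies are given in electronic energy, unless something else is named; a barrier is counted from the minimum at the reactant end of the path.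

The shifts come before the barriers themselves, beginning with the level that shares the basis set of the optimisation. For this saddle point, going from B3LYP-D3(BJ)/def2-SVP to B3LYP/def2-SVP//B3LYP-D3(BJ)/def2-SVP, in electronic energy in the gas phase, moves the barrier, counted from the minimum at the reactant end of the path, by 0.2 kcal/mol, which counts as about the same. The other level differs in both parts of its name, and here going from B3LYP-D3(BJ)/def2-SVP to ωB97M-V/def2-TZVP//B3LYP-D3(BJ)/def2-SVP, in electronic energy in the gas phase, raises the barrier, counted from the minimum at the reactant end of the path, by 7.1 kcal/mol. These two statements concern this rearrangement alone, and they rank none of the levels against the others.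

The barriers can now be set side by side in the same order. For the passage of N1 from C7 to O4, on the geometries optimised at B3LYP-D3(BJ)/def2-SVP, the saddle point's and those of the minima on both sides, the barrier in electronic energy above the minimum at the reactant end of the path in the gas phase comes to 30.3 kcal/mol at B3LYP-D3(BJ)/def2-SVP, 30.5 kcal/mol at B3LYP/def2-SVP and 37.5 kcal/mol at ωB97M-V/def2-TZVP.

The energy of the product end relative to the reactant end is a separate question. At the level of the optimisation the calculation yields a 15.7 kcal/mol reaction energy in electronic energy between the minima at the two ends of the path at B3LYP-D3(BJ)/def2-SVP in the gas phase. The first single point returns a 14.8 kcal/mol reaction energy in electronic energy between the minima at the two ends of the path at B3LYP/def2-SVP//B3LYP-D3(BJ)/def2-SVP in the gas phase. The last of the three levels assigns this step a 16.7 kcal/mol reaction energy in electronic energy between the minima at the two ends of the path at ωB97M-V/def2-TZVP//B3LYP-D3(BJ)/def2-SVP in the gas phase.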